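`CO[C:3]1=[N:6][C@H:7](c2cc(F)cc(F)c2)[CH2:4]1`

C4-C7 breaks, C4-C3 rises to a double bond, N6-C7 rises to a double bond, and C3-N6 drops to a single bond: that is the whole of what has to happen, and no bond forms between atoms that were apart in the reactant. With labels on the reacting atoms, the reaction is `CO[C:3]1=[N:6][C@H:7](c2cc(F)cc(F)c2)[CH2:4]1>>CO[C:3](/[N:6]=[CH:7]/c1cc(F)cc(F)c1)=[CH2:4]`.

The starting molecule, `COC1=N[C@H](c2cc(F)cc(F)c2)C1`, is a four-membered ring of three carbon atoms and one nitrogen atom, with one double bond in the ring. With its labels it is `CO[C:3]1=[N:6][C@H:7](c2cc(F)cc(F)c2)[CH2:4]1`. C3 carries the methoxy group through its oxygen and is doubly bonded to N6 in the ring. N6 is bonded to C3 and C7 and carries no substituent. C7 is a stereocentre: it bears one hydrogen and the aryl group, a phenyl ring with two fluorine atoms, each meta to the ring carbon attached to C7. C4 is a methylene carbon, joined to C3 and C7.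

The product, `C=C(/N=C/c1cc(F)cc(F)c1)OC`, has the aryl ring as its one remaining ring. With its labels it is `CO[C:3](/[N:6]=[CH:7]/c1cc(F)cc(F)c1)=[CH2:4]`, an open chain that runs C4, C3, N6, C7. C4 is now a terminal methylene carbon. The methoxy group remains on C3, which stands between C4 and N6. The aryl group remains on C7, and both fluorine atoms keep their places on it. C7 is no longer a stereocentre, and the product is drawn with C3 and the aryl group on opposite sides of N6-C7. The two structures give the end points alone; how far each bond has changed at any point between them is not something they state. Reactant and product are isomers, and every hydrogen stays on its carbon: C4 carries two at both ends, C7 one at both ends.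

41 reactions that we have computed ourselves make up a card of this reaction's class: each, as drawn, a four-electron ring opening of a 1-azetine, each with a path that joins its two ends; all of them are computed here along the path that forms the new carbon-nitrogen double bond in the (E) form, and start from a 2-methoxy-1-azetine with a group at position 4. At ωB97M-V/def2-TZVP//B3LYP-D3(BJ)/def2-SVP in the gas phase, all energies are electronic; a barrier counts from the minimum at the reactant end of the path. From 27.7 kcal/mol to 38.9 kcal/mol run the middle eight tenths of the card's barriers; the median of all is 34.8 kcal/mol. As an estimate for a member left out, the median of the others has a mean absolute error of 2.9 kcal/mol; for 54% of the members it lies within two kcal/mol. This reaction's own estimate, made without it, is 34.8 kcal/mol. Calculated, the barrier is 34.8 kcal/mol. That lies inside the span of the card's middle eight tenths. The estimate came out exactly right, to the tenth; the card's mean error is 2.9 kcal/mol. At the saddle point, for C4-C7 the card's middle eight tenths run from 2.12 Å to 2.17 Å, the card's estimate is 2.16 Å, the calculated length 2.17 Å. As judged by how far its bonds have changed, the saddle point is central.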